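What does exchanging the group on the aldehyde carbon do to the barrier and the transition state when the diene `[CH2:5]=[CH:9][C:3](=[CH2:8])Br` closes a ring with an aldehyde?

As drawn, bromine sits on C3 of the diene, next to the end C8, and both members share that diene. The benzyl member is the reaction `Br[C:3]([CH:9]=[CH2:5])=[CH2:8].c1ccc(CC[CH:1]=[O:7])cc1>>Br[C:3]1=[CH:9][CH2:5][C@@H:1](CCc2ccccc2)[O:7][CH2:8]1`; its aldehyde `[O:7]=[CH:1]CCc1ccccc1` carries a phenethyl chain on C1. The fluoro member is `Br[C:3]([CH:9]=[CH2:5])=[CH2:8].FC[CH:1]=[O:7]>>FC[C@H:1]1[CH2:5][CH:9]=[C:3](Br)[CH2:8][O:7]1`; its aldehyde `[O:7]=[CH:1]CF` carries a fluoromethyl group on C1. The change stands directly on C1, an atom that gains a bond, and the fluorine itself lies one carbon away from it. Two bonds form, C5-C1 and C8-O7. C1-O7 drops to a single bond, C5-C9 and C3-C8 each drop to a single bond, and C9-C3 rises to a double bond.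

The forecaster reasoned that the diene would push density into the empty orbital of the carbonyl. It reasoned that a fluorine one carbon from C1 would pull density off that atom and lower that orbital. The phenethyl chain was thought to act as an ordinary alkyl chain and would leave the aldehyde less activated. The forecaster judged the fluoromethyl group to be smaller than the phenethyl chain. It reasoned that a compact group would be easier to accommodate beside the diene. The forecaster expected the fluoro member to have the lower barrier. The forecaster guessed a figure for the gap as well.

Here the level is ωB97M-V/def2-TZVP//B3LYP-D3(BJ)/def2-SVP in the gas phase, energies are told in electronic energy and a barrier is measured from the separated molecules, save where something else is named. Now the two barriers. The blind forecast that the fluoro member would have the lower barrier holds: the barrier in electronic energy above the separated molecules at ωB97M-V/def2-TZVP//B3LYP-D3(BJ)/def2-SVP in the gas phase for the benzyl member, 28.2 kcal/mol, is higher than that for the fluoro member, 23.3 kcal/mol. The barrier in electronic energy above the separated molecules at ωB97M-V/def2-TZVP//B3LYP-D3(BJ)/def2-SVP in the gas phase of the fluoro member lies 4.9 kcal/mol below that of the benzyl member. The blind forecast of 2.5 kcal/mol for the gap by which the fluoro member would lie below the other, both barriers taken in electronic energy above the separated molecules at ωB97M-V/def2-TZVP//B3LYP-D3(BJ)/def2-SVP in the gas phase, came out 2.4 kcal/mol too small.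

Next come the transition states, taken one bond at a time. C5-C1 is the bond that ends on the carbon carrying the changed group. C5-C1 at the transition state of the fluoro member, 2.03 Å, is shorter than that bond at the transition state of the benzyl member, 2.08 Å. The other forming bond, C8-O7, ends on the carbonyl oxygen. C8-O7 at the transition state of the benzyl member, 1.97 Å, is shorter than that bond at the transition state of the fluoro member, 2.04 Å.

How far have the two bonds come? Bond orders are Wiberg bond orders in the IAO basis, at B3LYP-D3(BJ)/def2-SVP. The mean share of their change in bond order that the two forming bonds have made at the transition state of the benzyl member, 43%, and that at the transition state of the fluoro member, 42%, are about the same. How evenly do they change? The synchronicity at the transition state of the fluoro member, 0.89, is smaller than that at the transition state of the benzyl member, 0.95. Along the path, the transition state is central in both members. Where does each step end? The reaction energy in electronic energy between the separate, relaxed molecules of the two sides at ωB97M-V/def2-TZVP//B3LYP-D3(BJ)/def2-SVP in the gas phase for the benzyl member, -29.7 kcal/mol, is higher than that for the fluoro member, -30.9 kcal/mol. A second pair of barriers completes the comparison: the barrier in electronic energy above the separated molecules at B3LYP-D3(BJ)/def2-SVP in the gas phase for the fluoro member, 17.0 kcal/mol, is lower than that for the benzyl member, 22.2 kcal/mol.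

Which of the two C8-O7 distances goes with the lower barrier here?

In this pair the lower barrier in electronic energy above the separated molecules at ωB97M-V/def2-TZVP//B3LYP-D3(BJ)/def2-SVP in the gas phase goes with the longer C8-O7 distance at the transition state.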